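In the step below, which of the two new oxygen-hydrogen bonds is the shorter at the saddle point? The step as drawn: `C([NH2+:7][C@@](C/N=C(/[C@@H]1Oc2c(OC1)cccc2)N)(OCC(F)(F)F)[O-:9])CC.c1ccc[c:2](=[O:8])[nH:5]1>>[C@@H]1(COc2c(cccc2)O1)/C(=N/C[C@]([OH:9])([NH:7]CCC)OCC(F)(F)F)N.c1cc[n:5][c:2]([OH:8])c1`. The change drawn is a proton relay via 2-pyridone which converts a zwitterionic tetrahedral adduct into the neutral one.

Reading the labels, two bonds form, O9-H5 and H7-O8, and two break, N7-H7 and N5-H5. In the substrate N7 carries the positive charge and a propyl chain, O9 carries the negative charge, and both are bonded to one tetrahedral carbon that also bears a trifluoroethoxy group and a methylene group. In the pyridone H5 sits on the ring nitrogen N5, and O8 is doubly bonded to C2, the ring atom next to N5. On the right of the arrow, C2 carries O8 as a hydroxyl group, with H7 on that oxygen.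

What has to be known about the two bonds that break, in the reactant? The computed structure shows N7-H7 at 1.04 Å at the reactant end of the path and an N5-H5 distance of 1.04 Å at the path's reactant end.

What do these two bonds measure at the transition state? N7-H7 at the saddle point, 1.13 Å, is shorter than N5-H5, 1.41 Å. And the two bonds that form? O9-H5 in the transition structure, 1.11 Å, is shorter than H7-O8, 1.43 Å. What do those two measure in the product? The computation returns an O9-H5 distance of 0.99 Å at the path's end, beside H7-O8 of length 0.99 Å at the path's end.

A second measure comes in here: the Wiberg bond orders are those of GFN2-xTB. How far has each bond changed at the transition state? The two that form carry a bond order of 0.56 for O9-H5 at the saddle point and a bond order of 0.24 for H7-O8. And the two that break? These carry a bond order of 0.64 for N7-H7 and a bond order of 0.30 for N5-H5. What of the carbon-oxygen bond of the pyridone? Its computed value is a bond order of 1.36 for O8-C2.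

How high, then, is this step? Barriers start from the minimum on the reactant side, as gas-phase electronic energy, unless noted; at the start of the path the molecules form one complex. Both energies and geometries rest on OrbMol v2, which is a neural network potential. The climb comes out as a 6.4 kcal/mol barrier. And where does the step finish? Last comes a reaction energy of -1.9 kcal/mol, between the two end minima, where the products remain together as one complex. The barrier belongs to one initial conformer. The potential imitates ωB97M-V in def2-TZVPD. The energy of the saddle point was lowered by three tenths of a kcal/mol, a shift fitted to DFT on like steps.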